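The forecaster thought of a retro-ene fragmentation on seeing `CC1C/[C:5]1=[CH:4]/[CH:9](C)[CH2:8][OH:1]>>CC1C[CH:5]1/[CH:4]=[CH:9]\C.[O:1]=[CH2:8]`. The drawing shows an alcohol on one side, and an alkene with formaldehyde on the other. C5 belongs to a three-membered ring that carries a methyl group on another ring carbon, and its double bond runs to C4, outside the ring. C9 carries a methyl group and C8, and C8 carries the hydroxyl group. Reading the two sides, O1-H1 breaks and C5-H1 forms, while C9-C8 breaks. C8-O1 rises to a double bond, C9-C4 rises to a double bond and C5-C4 drops to a single bond.

The forecaster expected one pericyclic event through a six-membered ring, with no charged intermediate along the way. It reasoned that the barrier would be set mainly by the cost of breaking a strong carbon-carbon bond while the new bonds were only partly formed. Two features of the structure were expected to ease that cost. The forecaster argued that the double bond on the three-membered ring would be a burden, and that moving it off the ring should give back some of that burden already at the transition state. The methyl group on C9 was expected to steady the new alkene and to help C9-C8 break. The forecaster concluded that the barrier should lie somewhat below the usual value for this class of reaction. The forecaster pictured C9-C8 well stretched at the transition state, with the hydrogen roughly midway between O1 and C5. Breaking bonds stretched to intermediate extents and forming bonds partly made should give a transition state neither clearly early nor clearly late, so a central one was expected.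

Now to the optimised structures, starting with the hydrogen. The calculation follows its bond to oxygen from O1-H1 measuring 0.97 Å at the reactant end of the path to O1-H1 measuring 1.32 Å at the transition state. The forecast of 1.24 Å for O1-H1 came out 0.08 Å too short, which counts as a hit. The carbon-carbon bond that has to go runs from C9-C8 measuring 1.55 Å at the reactant end of the path to C9-C8 measuring 1.95 Å at the transition state. The forecast of 2.08 Å for C9-C8 came out 0.13 Å too long, which counts as a hit. On the receiving carbon, the computed path has C5-H1 measuring 1.30 Å, and the finished bond has C5-H1 measuring 1.09 Å at the product end of the path. The path has a single stage, and along the path C5-H1 and C9-C8 change together.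

Lengths are one way of following the bonds, and electron counts are another. For those, bond orders are Wiberg bond orders in the IAO basis and charges are IAO charges, at B3LYP-D3(BJ)/def2-SVP. The moving hydrogen carries a charge of 0.33 e on H1 at the reactant end of the path, then a charge of 0.24 e on H1 at the transition state. Its two partners tell their own part of the story: oxygen has a charge of -0.54 e on O1 at the reactant end of the path, then a charge of -0.48 e on O1 at the transition state. The receiving carbon has a charge of -0.02 e on C5 at the reactant end of the path, then a charge of -0.15 e on C5 at the transition state.

How far has each bond moved at the saddle point? Around the hydrogen, the calculation has a bond order of 0.49 for C5-H1 beside a bond order of 0.37 for O1-H1. The carbon-carbon bond that breaks shows a bond order of 0.52 for C9-C8. Elsewhere in the six-atom ring stand a bond order of 1.38 for C8-O1, a bond order of 1.37 for C9-C4 and a bond order of 1.31 for C5-C4. Set against their full change, C5-H1 stands at 52% of its change in bond order. Likewise, O1-H1 stands at 57% of its change in bond order. For the carbon-carbon bond, C9-C8 stands at 46% of its change in bond order. At the transition state, O1-H1 and C5-H1 are about equally far along. The three forming and breaking bonds have made 52% of their change in bond order on average at the transition state, with a synchronicity of 0.95 at the transition state. The blind forecast that the transition state would be central holds: this is a central transition state.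

That leaves the energy of the step. Barriers are counted from the minimum at the reactant end of the path; unless something else is named they are given in electronic energy, in the gas phase, at ωB97M-V/def2-TZVP//B3LYP-D3(BJ)/def2-SVP. For the overall change, the calculation gives a reaction energy of 7.7 kcal/mol in electronic energy between the minima at the two ends of the path at ωB97M-V/def2-TZVP//B3LYP-D3(BJ)/def2-SVP in the gas phase. The climb to the saddle point comes to a 42.9 kcal/mol barrier in electronic energy above the minimum at the reactant end of the path at ωB97M-V/def2-TZVP//B3LYP-D3(BJ)/def2-SVP in the gas phase. The blind forecast of 37.0 kcal/mol for the barrier in electronic energy above the minimum at the reactant end of the path at ωB97M-V/def2-TZVP//B3LYP-D3(BJ)/def2-SVP in the gas phase came out 5.9 kcal/mol too low.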